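Which carbon-sulfur bond lets go of the sulfur first, the one beside the carbon with the methoxy group or the one beside the carbon with the methyl group?

The step is drawn as `CO[C:3]1=[CH:7][CH:4]=[C:9](C)[CH2:8][S:2](=O)(=O)[CH2:5]1>>CO[C:3](/[CH:7]=[CH:4]\[C:9](C)=[CH2:8])=[CH2:5].O=[S:2]=O`. The step drawn here, read from left to right, is a cheletropic loss of sulfur dioxide from a 2,7-dihydrothiepine 1,1-dioxide to a hexa-1,3,5-triene whose middle double bond is cis along the chain.

The ring of the starting material has seven atoms, six carbons and one sulfur, and the sulfur carries two oxygens. Reading the labels, S2 is bonded to C5 and C8. C5 is a methylene next to C3, which bears the methoxy group. C8 is a methylene next to C9, which bears the methyl group. C5-S2 and C8-S2 both break, and sulfur dioxide leaves. In the carbon chain, C3-C5, C4-C7 and C8-C9 each rise to a double bond, while C3-C7 and C9-C4 each drop to a single bond.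

Do the two sulfur bonds stretch evenly? How far has each come at the top of the path? What happens to the charge on sulfur?

The starting ring has C8-S2 measuring 1.83 Å at the reactant end of the path and C5-S2 measuring 1.84 Å. The optimised saddle point, with a single imaginary frequency of 228i cm-1, shows 2.48 Å for C8-S2 and 2.06 Å for C5-S2 at the transition state. Bond orders are Wiberg bond orders in the IAO basis and charges are IAO charges, at B3LYP-D3(BJ)/def2-SVP. That structure has C8-S2 with a bond order of 0.23 at the transition state and C5-S2 with a bond order of 0.49. C8-S2 has covered 70% of the way to its product bond order, while C5-S2 has covered 37% of the way to its product bond order. Along the path C8-S2 changes before C5-S2. The step has a synchronicity of 0.70 at the transition state. As for the shape of the path, the path runs in one stage, and the transition state is central.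

The sulfur holds 1.91 e on S2 at the reactant end of the path, against 1.50 e on S2 at the transition state.

Now for the height of the pass and the place where the step ends. Unless something else is named, an energy here is an electronic energy at ωB97M-V/def2-TZVP on geometries from B3LYP-D3(BJ)/def2-SVP in the gas phase, and a barrier is counted from the reactant at its lowest located minimum. In the calculation, the barrier in electronic energy above the reactant at its lowest located minimum in the gas phase, always with the saddle point and the minima on both sides as optimised at B3LYP-D3(BJ)/def2-SVP, comes to 19.4 kcal/mol at B3LYP-D3(BJ)/def2-SVP, 29.5 kcal/mol at M06-2X/6-311+G(d,p), 26.9 kcal/mol at PBE0-D3(BJ)/def2-SVP, 29.3 kcal/mol at ωB97X-D/def2-SVP and 36.2 kcal/mol at ωB97M-V/def2-TZVP. The step ends with a reaction energy of 26.8 kcal/mol at ωB97M-V/def2-TZVP//B3LYP-D3(BJ)/def2-SVP in the gas phase, in electronic energy, between the separate, relaxed molecules of the two sides.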